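Which groups sit on the reacting atoms? In the reaction as drawn, `c1ccc([C:2]2=[CH:4][C@H:3]3O[C@@H:6]2[CH:9]=[CH:5]3)nc1>>o1[cH:6][cH:9][cH:5][cH:3]1.c1ccc([C:2]#[CH:4])nc1`, a pyridine ring sits on C2, joined through the ring carbon next to its nitrogen. That nitrogen stands two bonds away from C2. C4, the other end of the same double bond, carries one hydrogen. As drawn, from left to right, this step is a retro-Diels-Alder loss of an alkyne from a 7-oxanorbornadiene to a furan.

How are these atoms tied into the reactant? `[CH:5]1=[CH:9][C@H:6]2O[C@@H:3]1[CH:4]=[C:2]2c1ccccn1` is a bicycle with two carbon-carbon double bonds. One of them, C4-C2, holds the pyridine ring. The other, C9-C5, has one hydrogen on each of its carbons and no further substituent. C3 and C6 are the bridgehead carbons, and each bears one hydrogen and the bridging oxygen. C3 is bonded to C4 and C5, and C6 is bonded to C2 and C9. The six carbons make up a six-membered ring, and the oxygen spans it between C3 and C6, which closes two five-membered rings.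

Which bonds break? There are two: C6-C2 and C3-C4. These are the single bonds that tie C2 and C4 to the bridgeheads.

What becomes of the bonds that remain? C4-C2 rises to a triple bond. C6-C9 and C5-C3 each rise to a double bond, and C9-C5 drops to a single bond.

What is new in the products? `[cH:5]1[cH:9][cH:6]o[cH:3]1` is a five-membered ring of the oxygen with C6, C9, C5 and C3, and C3 and C6 each keep their hydrogen beside the oxygen. `[CH:4]#[C:2]c1ccccn1` is a terminal alkyne, with the pyridine ring on C2 and one hydrogen on C4.

Gas phase, electronic energies, barriers from the reactant at its lowest located minimum; the geometries come from B3LYP-D3(BJ)/def2-SVP. From B3LYP-D3(BJ)/def2-SVP to B3LYP-D3(BJ)/def2-TZVP this step's barrier goes from 35.9 kcal/mol to 34.7 kcal/mol: by -1.2 kcal/mol. In its class, 153 steps computed alike, the same change comes to -1.6 kcal/mol in the median and to between -2.4 kcal/mol and -1.2 kcal/mol in eight of ten: this step lies at the upper edge of that span. What to allow for on a next step of this class computed alike: 0.8 kcal/mol around the barrier at B3LYP-D3(BJ)/def2-SVP with the class's median added, as in eight of ten or more of these steps. For this step too the sum came within the allowance: 34.3 kcal/mol, 0.4 kcal/mol from its barrier at B3LYP-D3(BJ)/def2-TZVP.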